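Which bonds have to be made and broken, atom label by atom label, in `OC[C@@H:4]1[O:8][CH2:7]1>>OC[C-:4]=[O+:8][CH3:7]`? A class means here the same pattern of bonds that form, break or change their order, between the same elements; its members are steps of two public data sets, computed anew. Read the two sides and you can list them yourself. C7-H4 forms. C4-H4 breaks, and C4-C7 breaks as well. Now look at C4-O8: drawn as a single bond on the left, it rises to a double bond on the right.

What are you looking at on the left? The reactant is glycidol, an epoxide: a three-membered ring of two carbons and one oxygen, with a hydroxymethyl group on one of the ring carbons. Which carbon carries what? C4 bears that hydroxymethyl group and the hydrogen H4, and it is the one stereocentre in the drawing. C7 is the methylene end of the ring, with two hydrogens that carry no label. O8 is the ring oxygen, bonded to both carbons, and it keeps both of those links. The hydroxymethyl group has no labelled atom, and none of its bonds stands among the changes.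

Where does H4 end up? It leaves C4 and arrives on C7, in the same step that opens the ring. What do you have on the right, then? An open chain in which C7 is a methyl group on O8, while C4 has lost its hydrogen and bears the hydroxymethyl group and O8. The drawing puts a formal negative charge on C4 and a formal positive charge on O8.

And the saddle point? There, three of the four named atoms form a ring, and a bond that changes lies outside it.

Gas phase, electronic energies, barriers from the minimum at the reactant end of the path; the geometries come from B3LYP-D3(BJ)/def2-SVP. The barrier of this step: 77.6 kcal/mol at B3LYP/def2-SVP; 77.4 kcal/mol at B3LYP-D3(BJ)/def2-SVP; the move, -0.2 kcal/mol. Its class, 223 steps computed alike, has a median of -0.3 kcal/mol for that change, with eight of ten from -0.6 kcal/mol to +0.2 kcal/mol: this step lies inside that span. A small median move, -0.3 kcal/mol: what counts on a next step of this class computed alike is the allowance, 0.5 kcal/mol around the barrier at B3LYP/def2-SVP with the median added: it held in eight of ten or more of these steps. For this step the sum is 77.3 kcal/mol and the barrier at B3LYP-D3(BJ)/def2-SVP 77.4 kcal/mol: 0.1 kcal/mol apart, within the allowance; with nothing added the two barriers lie 0.2 kcal/mol apart; this step is one of the 223 steps counted.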